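`O=c1o[cH:6][c:9](C(F)(F)F)[cH:3][cH:8]1.CC(C)(C)[C:4]#[CH:1]>>CC(C)(C)[C:4]1=[CH:1][C@H:8]2C(=O)O[C@@H:6]1[C:9](C(F)(F)F)=[CH:3]2`

`O=c1o[cH:6][c:9](C(F)(F)F)[cH:3][cH:8]1.[CH:1]#[CH:4]>>O=C1O[C@@H:6]2[C:9](C(F)(F)F)=[CH:3][C@H:8]1[CH:1]=[CH:4]2`

The pair shown is made of two reactions of a single class: from left to right as drawn, a Diels-Alder reaction of a 2-pyrone with an alkyne each time.

One thing separates the two drawings: C4 of the alkyne carries a tert-butyl group in the tert-butyl member and a hydrogen in the hydrogen member. On the left-hand side of each reaction stand two molecules: the pyrone, with a trifluoromethyl group on C9, and the alkyne, whose other end, C1, bears a hydrogen. On the right-hand side stands one molecule, a bicyclic lactone. Its main ring is made of six carbons, and the ester group spans that ring.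

The same bonds change in both members. C8-C1 and C6-C4 are the two new bonds on the right-hand side, and they join the alkyne's two ends to the pyrone. No bond between two atoms is gone. C1-C4 is a triple bond on the left and a double bond on the right. In the pyrone ring, C8-C3 drops to a single bond, C9-C6 drops to a single bond, and C3-C9 rises to a double bond.

The changed group sits directly on an atom whose bonds change, on both sides of the reaction. On the left, C4 is an alkyne carbon. On the right, C4 is a carbon of the new ring, bonded to C6 and double-bonded to C1.

The four numbers rest on the structures optimised at B3LYP-D3(BJ)/def2-SVP, on which the harmonic frequencies are computed at the same level; what is compared throughout is the reaction energy at B3LYP-D3(BJ)/def2-SVP in the gas phase; right-hand side less left-hand side, taken between the separate, relaxed molecules of the two sides: that is either member's reaction energy; reaction energies are ranked with their signs, the more negative being the lower, and not ranked at 1.0 kcal/mol or less apart; in the free energies the temperature is 298.15 K and each molecule is an ideal gas at 1 atm; a product that is one molecule has less free motion than the two reactants had, and only the free energy counts that loss of entropy.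

In electronic energy, -40.3 kcal/mol is computed as the reaction energy of the tert-butyl member, -39.7 kcal/mol as that of the hydrogen member: too close to call, the difference being 0.6 kcal/mol.

In free energy the reaction energy of the tert-butyl member is -22.0 kcal/mol and that of the hydrogen member -23.3 kcal/mol: a difference of 1.3 kcal/mol, and the hydrogen member lies lower.

On paper, the hydrogen member's reaction forwards and the tert-butyl member's backwards add up to an exchange, whose energy is the hydrogen member's reaction energy less the tert-butyl member's.

On going from electronic energy to free energy the reaction energy of the tert-butyl member shifts by +18.3 kcal/mol, the one of the hydrogen member by +16.4 kcal/mol; with its sign, the difference is +0.6 kcal/mol before and -1.3 kcal/mol after the change, 1.9 kcal/mol apart.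

Within the class (533 counted pairs from 315 reactions), the median shift of a reaction energy is 17.9 kcal/mol in size, the median change of a difference 0.6 kcal/mol; eight in ten differences change by 1.9 kcal/mol or less; of 414 pairs with a lower member in electronic energy, that member is still the lower in free energy in 359, the other one in 2, and the call is too close in 53; this pair was itself counted.

Looking ahead to the next pair of this class, carry the difference in electronic energy over unchanged; eight times out of ten the difference in free energy lies within 1.9 kcal/mol of that; the ranking is kept in 359 of 414 ranked pairs; the 0.6 kcal/mol of a difference compares with 17.9 kcal/mol for a reaction energy on its own: at least double; the accuracy of the harmonic treatment is not what these counts test.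

This pair: a change of 1.9 kcal/mol in the difference, within the 1.9 kcal/mol that covers eight pairs in ten; no ranking can be given in electronic energy; in free energy the hydrogen member is the lower.

How often such an estimate holds was counted on some computed cases of the class; for further cases it may hold less often.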